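`C=CC[N+:9](=[CH2:4])[O-:6].C[Se][CH:2]=[CH2:7]`

The bonds to be made and broken are named by the atom labels C4, C2, O6, C7 and N9 in this drawing: `C=CC[N+:9](=[CH2:4])[O-:6].C[Se][CH:2]=[CH2:7]>>C=CC[N:9]1[CH2:4][C@H:2]([Se]C)[CH2:7][O:6]1`.

As drawn, from left to right, this step is a 1,3-dipolar cycloaddition of a nitrone to an alkene.

Which bonds are new on the product side? C4-C2 forms, and O6-C7 forms.

Which bonds are gone? Two double bonds of the left side are lost as double bonds: C4-N9 drops to a single bond, and C2-C7 drops to a single bond.

What are the two molecules on the left? In the nitrone, N9 carries a positive formal charge and O6 a negative one. N9 is doubly bonded to the methylene carbon C4 and also bears an allyl group. In the alkene, C2 bears one hydrogen and the methylseleno group, and C7 is the methylene end.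

What stands on the right? One neutral molecule stands there, with a five-membered ring that runs from N9 through C4, C2, C7 and O6 and back to N9. N9 and O6 carry no formal charge in this ring, and the allyl group stands on N9. C4 and C7 are ring methylene carbons. C2 bears the methylseleno group and is a stereocentre, drawn with one configuration.

A reaction energy is the difference between the separate, relaxed molecules of the two sides; all energies are electronic energies in the gas phase; the two levels differ in how the energy is computed, not in the structures: the geometries are those of B3LYP-D3(BJ)/def2-SVP. At M06-2X/def2-TZVP this step's reaction energy is -32.6 kcal/mol; at ωB97M-V/def2-TZVP it is -34.0 kcal/mol; the shift is -1.4 kcal/mol. In this class, with 482 steps counted, the median shift is -1.6 kcal/mol and eight of ten fall between -2.5 kcal/mol and -0.8 kcal/mol; among those counted, this step lies inside that span. On a further step of the class, the class's rule gives that step's reaction energy at ωB97M-V/def2-TZVP as the one at M06-2X/def2-TZVP less 1.6 kcal/mol, give or take 0.9 kcal/mol (how far that span reaches from its median); the margin is on the shift between the two levels alone, not on how accurate either level is. On this step: -32.6 kcal/mol less 1.6 kcal/mol gives -34.2 kcal/mol; at ωB97M-V/def2-TZVP the calculation gives -34.0 kcal/mol, a gap of 0.2 kcal/mol, inside the margin.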